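I start with what is drawn. The azide `N#CC[N:3]=[N+:8]=[N-:4]` carries a cyanomethyl group on N3. N8 is the middle nitrogen and N4 is the free end. The alkene `C/[CH:1]=[CH:7]/C` has one methyl group on C1 and one on C7, on opposite sides of the double bond. The product `C[C@@H:1]1[C@@H:7](C)[N:4]=[N:8][N:3]1CC#N` is a ring of five atoms. Two bonds form: N3-C1 forms and N4-C7 forms. C1-C7 drops to a single bond, and so does N3-N8. The two methyl groups end up on neighbouring ring carbons.

Before any number, the outlook from the structures alone. The forecaster reasoned that a plain dialkyl alkene offers the azide no good orbital partner, so the addition should be slow. It reasoned that the methyl groups would help slightly as donors but should also get in the way at both carbons. The cyanomethyl group was expected to pull electron density through its methylene and trim the barrier somewhat. For the reaction energy, the forecaster argued that two pi bonds would be traded for two sigma bonds, so the step should release energy. It thought that the neighbouring methyl groups would take a part of that back.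

Now I need a convention: the level is ωB97M-V/def2-TZVP//B3LYP-D3(BJ)/def2-SVP in the gas phase and the energies are given in electronic energy, unless something else is named; a barrier is counted from the separated molecules. For this saddle point I commit to a barrier in electronic energy above the separated molecules at ωB97M-V/def2-TZVP//B3LYP-D3(BJ)/def2-SVP in the gas phase that comes to 19.0 kcal/mol. On the height of the climb, the blind forecast of 25.0 kcal/mol for the barrier in electronic energy above the separated molecules at ωB97M-V/def2-TZVP//B3LYP-D3(BJ)/def2-SVP in the gas phase lies 6.0 kcal/mol over the calculated value. The other side of the step has a -35.9 kcal/mol reaction energy in electronic energy between the separate, relaxed molecules of the two sides at ωB97M-V/def2-TZVP//B3LYP-D3(BJ)/def2-SVP in the gas phase. The blind forecast of -24.0 kcal/mol for the reaction energy in electronic energy between the separate, relaxed molecules of the two sides at ωB97M-V/def2-TZVP//B3LYP-D3(BJ)/def2-SVP in the gas phase lies 11.9 kcal/mol over the calculated value.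

That was one number for the barrier. I go through the kinds of energy next. With the vibrations at rest included, going from electronic energy to electronic energy with zero-point energy at B3LYP-D3(BJ)/def2-SVP in the gas phase raises the barrier, counted from the separated molecules, by 1.2 kcal/mol. One step further, going from electronic energy to enthalpy at B3LYP-D3(BJ)/def2-SVP in the gas phase moves the barrier, counted from the separated molecules, by 0.6 kcal/mol, which counts as about the same. Then the free energy: going from electronic energy to free energy (harmonic, 1 atm) at B3LYP-D3(BJ)/def2-SVP in the gas phase raises the barrier, counted from the separated molecules, by 13.2 kcal/mol. Treating the low modes differently, going from electronic energy to free energy (low modes after Grimme, 1 atm) at B3LYP-D3(BJ)/def2-SVP in the gas phase raises the barrier, counted from the separated molecules, by 13.8 kcal/mol. The standard state of a free energy for dissolved species is a fixed concentration of one mole per litre for each species, in place of a fixed gas pressure. With that state I quote a barrier in free energy (harmonic, 1 M) above the separated molecules at ωB97M-V/def2-TZVP//B3LYP-D3(BJ)/def2-SVP in the gas phase that comes to 30.3 kcal/mol.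

Next I change the level and keep the geometries. Side by side, keeping the structures of the saddle point and of the minima on both sides as B3LYP-D3(BJ)/def2-SVP gave them, the barrier in electronic energy above the separated molecules in the gas phase is 12.5 kcal/mol at B3LYP-D3(BJ)/def2-SVP, 18.4 kcal/mol at B3LYP/6-31G(d), 12.7 kcal/mol at PBE0-D3(BJ)/def2-SVP, 16.7 kcal/mol at ωB97X-D/def2-SVP and 19.0 kcal/mol at ωB97M-V/def2-TZVP. Against the geometry's own level, going from B3LYP-D3(BJ)/def2-SVP to B3LYP/6-31G(d)//B3LYP-D3(BJ)/def2-SVP, in electronic energy in the gas phase, raises the barrier, counted from the separated molecules, by 5.9 kcal/mol. Likewise, going from B3LYP-D3(BJ)/def2-SVP to ωB97X-D/def2-SVP//B3LYP-D3(BJ)/def2-SVP, in electronic energy in the gas phase, raises the barrier, counted from the separated molecules, by 4.2 kcal/mol.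

The media come at the end. For acetonitrile, going from the gas phase to a conductor-like polarizable continuum model of acetonitrile at B3LYP-D3(BJ)/def2-SVP, in electronic energy, raises the barrier, counted from the separated molecules, by 1.3 kcal/mol, and going from the gas phase to the SMD (solvation model based on density) continuum model of acetonitrile at B3LYP-D3(BJ)/def2-SVP, in electronic energy, moves the barrier, counted from the separated molecules, by 0.1 kcal/mol, which counts as about the same. For toluene, going from the gas phase to the SMD (solvation model based on density) continuum model of toluene at B3LYP-D3(BJ)/def2-SVP, in electronic energy, moves the barrier, counted from the separated molecules, by 0.3 kcal/mol, which counts as about the same.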